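You asked which bonds change in this step, and the drawing answers: `COc1ccccc1N1C(=O)CS[C@@H]1c1ccc[c:3]([I:4])c1.[Cu:2]<-1([N:1]2C(CCC2)=O)<-[n]2ccccc2-c2cccc[n]12>>[Cu:2]<-1([N:1]2C(=O)CCC2)([I:4])(<-[n]2c(cccc2)-c2cccc[n]21)[c:3]1cccc(c1)[C@H]1SCC(N1c1ccccc1OC)=O`

As drawn, Cu2-C3 and Cu2-I4 form, and C3-I4 breaks. The step is the cleavage of an aryl-halogen bond at a neutral copper complex, an oxidative addition. At the start Cu2 bears bipyridine and a deprotonated pyrrolidinone. The source of both geometries and energies is the neural network potential OrbMol v2. At the start the two drawn molecules form one complex. At the start the aryl halide lies beside the complex and is not bound to Cu2, so the barrier holds its whole approach. The aryl iodide carries a thiazolidinone ring on the carbon meta to C3, and the nitrogen of that ring bears a methoxyphenyl group. In the end drawing, N1 and both bipyridine nitrogens stay on Cu2, with C3 and I4 now attached to it.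

The forecaster was given the structures, the type of step, the method and a remark on the start, and no number. The forecaster reasoned that bipyridine as a neutral chelate and the anionic lactam nitrogen N1 made Cu2 electron-rich enough to attack the carbon-iodine bond, yet copper(I) resists becoming copper(III), so the step looked demanding. It judged that the aryl iodide offered little electronic help and little hindrance at C3, with the thiazolidinone ring withdrawing only mildly and the methoxyaryl ring remote, while the weak C3-I4 bond helped and a concerted path seemed likely. It added to the barrier the loss of the dispersion that held the pair together, and it allowed nothing in the gas phase to ease a polarised saddle. It pictured the product as a crowded, high-valent copper species with a long copper-iodine bond, whose new bonds would only partly repay the broken bond and the cost of oxidation. With the step uphill, it placed the saddle late, with Cu2-C3 nearly formed and C3-I4 well stretched.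

Now to the calculation. OrbMol v2 imitates ωB97M-V/def2-TZVPD; a small network taught at this level on like steps corrected the electronic energies. All three points were computed with paired spins, as a singlet. The electronic energies hold no zero-point energy. Numbers mean gas-phase electronic energy, counted from the starting minimum, except where stated. The calculation yields a saddle point 20.3 kcal/mol above the start in electronic energy. The barrier counts from one arrangement and conformer of the partners, and a lower one is not ruled out. The step ends 12.3 kcal/mol above its start in electronic energy. The thermal terms stem from the uncorrected potential. The free energy profile gives a free energy barrier of 19.8 kcal/mol at 298 K and one atmosphere (low modes treated after Grimme). In free energy at 298 K, the end minus the start is 11.0 kcal/mol. The product faces a barrier of 8.0 kcal/mol in electronic energy for the way back.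

Next come the geometries. C3-I4 comes to 2.35 Å at the saddle point, against 2.09 Å before the step and 3.24 Å after the step. At the saddle point Cu2-C3 is 2.11 Å, after the step 1.90 Å. Cu2-I4 is 2.57 Å in the transition state and 2.54 Å after the step. Cu2-N1 is 1.97 Å at the transition state and 1.90 Å after the step. The angle C3-Cu2-I4 is 59° at the saddle point and 93° after the step. The angle N1-Cu2-C3 is 98° at the saddle point and 79° after the step.

That leaves the verdicts on the forecast. On the barrier in electronic energy the forecaster gave 27.0 kcal/mol, which is 6.7 kcal/mol too high. On end minus start in electronic energy the forecaster named 11.0 kcal/mol, which is 1.3 kcal/mol too low. The guess of 2.00 Å for Cu2-C3 at the transition state lay 0.11 Å too short. On C3-I4 at the transition state the forecaster gave 2.42 Å, which is 0.07 Å too long.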